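Let us start with what stands on the board. The reactant `[n:7]1[cH:4][n:6][cH:5][cH:3][cH:2]1` is one six-membered ring: two nitrogens, N6 and N7, and four carbons, each carrying one hydrogen. C4 sits between the two nitrogens. C3 sits across the ring from it, between C2 and C5. Nothing else hangs on the ring, so the reacting atoms have only hydrogens and each other as neighbours.

Now the product, `[N:7]1=[CH:2][CH:3]2[CH:4]1[N:6]=[CH:5]2`. A bond runs across the ring where there was none: C3-C4 forms. That cuts the six-membered ring into two four-membered rings sharing that bond, one made of N7, C2, C3 and C4, the other of N6, C5, C3 and C4. C2-N7 is drawn as a double bond in the product, and so is N6-C5. C3 and C4 each end with four single bonds.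

The saddle point and the minima on both sides of it were optimised at B3LYP-D3(BJ)/def2-SVP, and we keep those geometries throughout; the other levels are single points on them. So what do we want to ask? How high is the barrier of this ring closure? And what does the number do when we keep the structures and change the level?

Before any energy goes on the board, our convention: energies are given in electronic energy at B3LYP-D3(BJ)/def2-SVP in the gas phase, unless something else is named, and a barrier is counted from the minimum at the reactant end of the path.

We take the shifts before the barriers themselves, one level after another. In the calculation, going from B3LYP-D3(BJ)/def2-SVP to M06-2X/def2-TZVP//B3LYP-D3(BJ)/def2-SVP, in electronic energy in the gas phase, lowers the barrier, counted from the minimum at the reactant end of the path, by 6.0 kcal/mol. For the remaining level, going from B3LYP-D3(BJ)/def2-SVP to ωB97M-V/def2-TZVP//B3LYP-D3(BJ)/def2-SVP, in electronic energy in the gas phase, lowers the barrier, counted from the minimum at the reactant end of the path, by 7.3 kcal/mol.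

Now the barriers, in the same order of levels, written side by side: with the saddle point and the minima on both sides kept as optimised at B3LYP-D3(BJ)/def2-SVP, the barrier in electronic energy above the minimum at the reactant end of the path in the gas phase comes to 91.7 kcal/mol at B3LYP-D3(BJ)/def2-SVP, 85.7 kcal/mol at M06-2X/def2-TZVP and 84.4 kcal/mol at ωB97M-V/def2-TZVP.

That leaves the other end of the path, the bicyclic product against the single ring. For the geometry's own level we write down a reaction energy in electronic energy between the minima at the two ends of the path at B3LYP-D3(BJ)/def2-SVP in the gas phase that comes to 79.1 kcal/mol. Next to it goes a reaction energy in electronic energy between the minima at the two ends of the path at M06-2X/def2-TZVP//B3LYP-D3(BJ)/def2-SVP in the gas phase that comes to 72.5 kcal/mol. The final entry in that row is a reaction energy in electronic energy between the minima at the two ends of the path at ωB97M-V/def2-TZVP//B3LYP-D3(BJ)/def2-SVP in the gas phase that comes to 70.2 kcal/mol.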